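`COc1cccc[n:4]1.C[CH:8](C)[Cl:6]`

The ring nitrogen N4 of `COc1ccccn1` has a methoxy group on the ring carbon next to it, and its other ring neighbour carries a hydrogen. The ring of `COc1ccccn1` has six atoms, five carbons and one nitrogen. The carbon C8 of `C[CH:8](C)[Cl:6]` is a secondary carbon that holds Cl6, two methyl groups and one hydrogen. The reaction as drawn joins these two partners: `COc1cccc[n:4]1.C[CH:8](C)[Cl:6]>>COc1cccc[n+:4]1[CH:8](C)C.[Cl-:6]`. The step drawn here, read from left to right, is a Menshutkin-type alkylation of an azine at nitrogen by an alkyl halide. In this step N4-C8 forms and C8-Cl6 breaks. On the right-hand side the nitrogen carries a formal positive charge, and the chlorine stands alone as a chloride anion.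

From these structures the forecaster reasoned that N4 would attack C8 from the side opposite Cl6. It thought that the methoxy group beside N4 would add a cost to that attack. The forecaster argued that the two methyl groups on C8 would raise the barrier. The forecaster assumed that those methyl groups would also let C8-Cl6 stretch more readily. Chloride was thought to be a fair leaving group. The forecaster expected a single smooth descent to the ion pair with no intermediate on the way. It expected C8-Cl6 to stretch while N4-C8 was still long, so that the chloride would leave slightly ahead of the arriving nitrogen. The transition state should stand roughly midway along the path.

Now to the calculation. What follows is electronic energy at B3LYP-D3(BJ)/ma-def2-SVP (with p functions on hydrogen) in a conductor-like polarizable continuum model of acetonitrile wherever nothing else is named, with each barrier counted from the complex of the two partners; the geometries were optimised in that medium too. The bond orders are of Wiberg's kind, in the IAO basis.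

The atoms to watch are N4, C8 and Cl6. In the calculation, 1% into the stretch of the path in which the bonds change, the electronic energy at B3LYP-D3(BJ)/ma-def2-SVP (with p functions on hydrogen) in a conductor-like polarizable continuum model of acetonitrile stands at 7.5 kcal/mol above the complex of the two partners; N4-C8 is 2.81 Å long (bond order 0.02), C8-Cl6 is 1.99 Å long (0.82).

How many stages does the path have? The blind forecast that the path would run in one stage holds: the path runs in one stage.

Where does the transition state lie? The transition state comes at 44% of the stretch of the path in which the bonds change. On the position of this saddle point, the blind forecast that the transition state would be central holds: judged by how far the bond changes have come at the transition state, 44% on average (under 40% early, over 60% late), the transition state is central; the per cent of the stretch says where it lies on the way, which is another measure.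

How high is that saddle point? The calculation finds a barrier in electronic energy above the complex of the two partners at ωB97M-V/def2-TZVP//B3LYP-D3(BJ)/ma-def2-SVP (with p functions on hydrogen) in a conductor-like polarizable continuum model of acetonitrile that comes to 25.9 kcal/mol. Beside it stands a barrier in electronic energy above the complex of the two partners at B3LYP-D3(BJ)/ma-def2-SVP (with p functions on hydrogen) in a conductor-like polarizable continuum model of acetonitrile that comes to 18.1 kcal/mol. The blind forecast of 28.0 kcal/mol for the barrier in electronic energy above the complex of the two partners at B3LYP-D3(BJ)/ma-def2-SVP (with p functions on hydrogen) in a conductor-like polarizable continuum model of acetonitrile was 9.9 kcal/mol too high.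

Do the two bonds change together or one after the other? C8-Cl6 is half changed at 35% of the stretch of the path in which the bonds change, and N4-C8 is half changed at 64% of that stretch. At the transition state, C8-Cl6 is further along than N4-C8 at the transition state. Turning to the sequence: the blind forecast that C8-Cl6 would change before N4-C8 along the path holds: along the path N4-C8 lags behind C8-Cl6.

Now read N4-C8 and C8-Cl6 once more, on the other side of the transition state. On the computed path, 96% into the stretch of the path in which the bonds change, the electronic energy at B3LYP-D3(BJ)/ma-def2-SVP (with p functions on hydrogen) in a conductor-like polarizable continuum model of acetonitrile stands at 3.5 kcal/mol below the complex of the two partners; N4-C8 is 1.71 Å long (bond order 0.79), C8-Cl6 is 3.13 Å long (0.02). At 96% of that stretch the path is not yet at its end: the energy there lies 13.6 kcal/mol above the minimum at the product end of the path. The step has a -17.1 kcal/mol reaction energy in electronic energy between the minima at the two ends of the path at B3LYP-D3(BJ)/ma-def2-SVP (with p functions on hydrogen) in a conductor-like polarizable continuum model of acetonitrile. This step's reaction energy is better taken from ωB97M-V/def2-TZVP, which on the same geometries gives -9.5 kcal/mol.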